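`C[N-:2][N+:1]#[C:8]C(F)(F)F.C1CC1[CH:7]=[CH2:5]`

Two bonds to make, C8-C7 and N2-C5, read off `C[N-:2][N+:1]#[C:8]C(F)(F)F.C1CC1[CH:7]=[CH2:5]>>C[N:2]1[N:1]=[C:8](C(F)(F)F)[C@@H:7](C2CC2)[CH2:5]1`.

As drawn, from left to right, this step is a 1,3-dipolar cycloaddition of a nitrile imine to an alkene.

Left side, first molecule: `C[N-:2][N+:1]#[C:8]C(F)(F)F`. N2 bears the methyl group and the formal minus charge, and it is singly bonded to N1, which bears the formal plus charge. N1 is triple-bonded to C8, and C8 bears the trifluoromethyl group. Its partner is `[CH2:5]=[CH:7]C1CC1`, an alkene with the double bond C7-C5: C7 bears a hydrogen and a cyclopropyl group, and C5 is a methylene end.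

Right side: `C[N:2]1[CH2:5][C@H:7](C2CC2)[C:8](C(F)(F)F)=[N:1]1`, one neutral molecule with a five-membered ring running N1, C8, C7, C5, N2. No atom leaves its partner, and no bond is gone outright. C8-N1, triple on the left, is a double bond here. C7-C5 drops to a single bond. N2 now has three single bonds, to its methyl carbon, N1 and C5. C7 is a stereocentre, drawn as one configuration, with four different neighbours: its hydrogen, the cyclopropyl group, C8 and C5.

The comparison is of electronic energies in the gas phase; one set of geometries, optimised at B3LYP-D3(BJ)/def2-SVP, serves both levels; a reaction energy is the difference between the separate, relaxed molecules of the two sides. For this step the calculation gives a reaction energy of -70.6 kcal/mol at M06-2X/def2-TZVP and of -74.0 kcal/mol at ωB97M-V/def2-TZVP, a shift of -3.4 kcal/mol. In this class, with 323 steps counted, the shift has a median of -3.4 kcal/mol, eight of ten from -4.1 kcal/mol to -2.9 kcal/mol; this step, one of those counted, lies inside that span. Given a further step of the class, its reaction energy at M06-2X/def2-TZVP less 3.4 kcal/mol stands for the one at ωB97M-V/def2-TZVP, give or take 0.7 kcal/mol, as far as that span reaches from the median; what the margin covers is the shift's spread among the counted steps, not the error of either level. On this step -70.6 kcal/mol less 3.4 kcal/mol gives -74.0 kcal/mol, which is the value computed at ωB97M-V/def2-TZVP to the tenth.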